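Faced with `COc1ccc([N:2]=[N+:4]=[N-:3])cc1.C/[CH:6]=[CH:9]\C=O>>COc1ccc([N:2]2[N:4]=[N:3][C@@H:6](C)[C@H:9]2C=O)cc1`, the forecaster reasoned that the azide would have to bend out of its linear shape and pay for that in the barrier.

As drawn, from left to right, this step is a 1,3-dipolar cycloaddition of an azide to an alkene.

Partner A is `COc1ccc([N:2]=[N+:4]=[N-:3])cc1`, which bears N2, N3 and N4, and partner B is `C/[CH:6]=[CH:9]\C=O`, which bears C6 and C9. What can be read off the drawing? N2 is joined to the benzene ring that carries the methoxy group, N3 is the terminal nitrogen and N4 stands between them. C9 carries the aldehyde group and C6 carries the methyl group. Two bonds form, N2-C9 and N3-C6, and the product holds a five-membered ring. What has to be known beyond that? How close the reacting atoms come, what the climb costs, and where along the path the transition state stands.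

The forecaster reasoned that the methyl-bearing C6 would be the electrophilic carbon and N3 the more exposed end of the azide. It expected N2 to find the carbon beside the aldehyde a weaker target. The forecaster concluded that N3-C6 should be noticeably shorter at the transition state and that N2-C9 should be longer. On the energy, the forecaster judged that the methoxy group would assist the approach, but that the cis arrangement of methyl and aldehyde would add cost. This regiochemistry was thought to be a poor match for the frontier coefficients. It reasoned from these items to a single figure for the barrier. The forecaster reasoned that both new bonds would remain long and the azide only partly bent, and that the transition state would sit centrally along the path.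

How close do N3 and C6 come? The optimised structure has an N3-C6 distance of 1.48 Å at the product end of the path and an N3-C6 distance of 1.98 Å at the transition state. The forecast of 2.12 Å for N3-C6 turned out 0.14 Å too long, which counts as a hit.

And the second new bond? For this pair the calculation finds an N2-C9 distance of 1.46 Å at the product end of the path and an N2-C9 distance of 2.21 Å at the transition state. The forecast of 2.35 Å for N2-C9 turned out 0.14 Å too long, which counts as a hit.

What does the climb cost? One convention comes in here: unless something else is named, barriers are counted from the separated molecules and given in electronic energy, in the gas phase, at ωB97M-V/def2-TZVP//B3LYP-D3(BJ)/def2-SVP. Between the two ends of the step lies a -28.4 kcal/mol reaction energy between the separate, relaxed molecules of the two sides, in electronic energy at ωB97M-V/def2-TZVP//B3LYP-D3(BJ)/def2-SVP in the gas phase. What does it take to bring each molecule into its shape at the transition state? Partner A needs an electronic distortion energy of partner A of 23.8 kcal/mol at B3LYP-D3(BJ)/def2-SVP in the gas phase. Partner B needs an electronic distortion energy of partner B of 9.5 kcal/mol at B3LYP-D3(BJ)/def2-SVP in the gas phase. Against these stands an electronic interaction energy of -20.6 kcal/mol between the two distorted partners at the transition state at B3LYP-D3(BJ)/def2-SVP in the gas phase.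

How high is the barrier itself? The geometry calculation offers a barrier that comes to 12.6 kcal/mol above the separated molecules, in electronic energy at B3LYP-D3(BJ)/def2-SVP in the gas phase. The second figure is a barrier that comes to 18.1 kcal/mol above the separated molecules, in electronic energy at ωB97M-V/def2-TZVP//B3LYP-D3(BJ)/def2-SVP in the gas phase. The blind forecast of 24.0 kcal/mol for the barrier in electronic energy above the separated molecules at ωB97M-V/def2-TZVP//B3LYP-D3(BJ)/def2-SVP in the gas phase turned out 5.9 kcal/mol too high.

Where on the path does the transition state stand? Lengths alone leave that open, and bond orders are the next thing to ask for. Charges are IAO charges and bond orders are Wiberg bond orders in the IAO basis, at B3LYP-D3(BJ)/def2-SVP. The new bonds stand at N3-C6 with a bond order of 0.45 at the transition state and N2-C9 with a bond order of 0.29. Inside the partners the optimised structure has N2-N4 with a bond order of 1.42, N4-N3 with a bond order of 2.02 and C9-C6 with a bond order of 1.41. How far have the new bonds come? N3-C6 has covered 46% of the way to its product bond order, and N2-C9 has covered 30% of the way to its product bond order. On average the two forming bonds stand at 38% of their change in bond order. Along the path the bonds change in one stage, with a synchronicity of 0.78 at the transition state. The blind forecast that the transition state would be central does not hold: this is an early transition state.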